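At the reactant end of the path stands the carbonyl oxide `O=CC/[C:4]([CH2:6]C=O)=[O+:8]/[O-:5]`. Its central oxygen, O8, carries the formal positive charge; it is bonded doubly to C4 and singly to the terminal O5, which carries the formal negative charge. C4 bears two side chains of the same constitution, each a methylene carbon with an aldehyde group attached. The labels single out one of these methylene carbons as C6, and H6 is one of its two hydrogens. Counting from C6 through C4 and O8, the terminal O5 is the fourth atom of the chain.

The step under discussion is `O=CC/[C:4]([CH2:6]C=O)=[O+:8]/[O-:5]>>O=CC/[C:4](=[CH:6]/C=O)[O:8][OH:5]`. The step drawn here, read from left to right, is a 1,4-shift of a hydrogen from the syn alkyl group of a carbonyl oxide to its end oxygen. In the drawing, H6-C6 breaks and H6-O5 forms. C6-C4 rises to a double bond and C4-O8 drops to a single bond, which leaves O8 bonded singly to C4 and to O5. In the structure on the right, `O=C/[CH:6]=[C:4](/CC=O)[O:8][OH:5]`, neither O8 nor O5 carries a formal charge, O5 carries the former H6, and the second side chain on C4 is drawn as it was. What the drawing leaves open is the energy of this change and the position of its transition state.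

Bond orders are Wiberg bond orders in the IAO basis and charges are IAO charges. The level is B3LYP-D3(BJ)/def2-SVP in the gas phase and the energies are given in electronic energy, unless something else is named; a barrier is counted from the minimum at the reactant end of the path. The path runs in one stage.

The atom to watch is H6, between C6 and O5: at 27% of the stretch of the path in which the bonds change the electronic energy at B3LYP-D3(BJ)/def2-SVP in the gas phase is 10.6 kcal/mol above the minimum at the reactant end of the path, with H6-O5 at 1.52 Å (bond order 0.23), H6-C6 at 1.22 Å (0.63).

Where does the transition state lie?

The transition state comes at 34% of the stretch of the path in which the bonds change. Judged by how far the bond changes have come, the transition state is central. In the calculation this transition state is s-trans: the non-reacting carbonyl group on C6 has its oxygen on the side of its bond to C6 away from the forming double bond C6-C4.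

How high does it stand?

The calculation gives a 12.3 kcal/mol barrier in electronic energy above the minimum at the reactant end of the path at B3LYP-D3(BJ)/def2-SVP in the gas phase. Beside it stands a 13.1 kcal/mol barrier in electronic energy above the minimum at the reactant end of the path at ωB97M-V/def2-TZVP//B3LYP-D3(BJ)/def2-SVP in the gas phase.

The bonds to read next are H6-O5 and H6-C6: at 77% of the stretch of the path in which the bonds change the electronic energy at B3LYP-D3(BJ)/def2-SVP in the gas phase is 4.6 kcal/mol below the minimum at the reactant end of the path, with H6-O5 at 1.00 Å (bond order 0.77), H6-C6 at 1.91 Å (0.08).

At 77% of that stretch the path is not yet at its end: the energy there lies 17.0 kcal/mol above the minimum at the product end of the path. The step has a reaction energy in electronic energy between the minima at the two ends of the path at B3LYP-D3(BJ)/def2-SVP in the gas phase that comes to -21.6 kcal/mol.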